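`COc1ccc([C:1]2=[CH:4][C:2](=[O:5])[C:8](=[O:3])[N:6]2C)cc1`

The bonds that have to be broken are N6-C8 and C8-C2, in the reaction `COc1ccc([C:1]2=[CH:4][C:2](=[O:5])[C:8](=[O:3])[N:6]2C)cc1>>COc1ccc(/[C:1]([CH:4]=[C:2]=[O:5])=[N:6]\C)cc1.[C-:8]#[O+:3]`. As drawn, from left to right, this step is a loss of carbon monoxide from a pyrrole-2,3-dione to an imidoylketene. The starting molecule is a five-membered ring of four carbon atoms and one nitrogen atom, with two neighbouring carbonyl groups. C8 is the amide carbon of that ring: it carries O3 by a double bond and is bonded to N6 on one side and to C2, the ketone carbon bearing O5, on the other. N6 carries a methyl group, C1 a para-methoxyphenyl group, and C4 one hydrogen atom. With N6-C8 and C8-C2 broken, C8 and O3 make up one of the two products, carbon monoxide. C8-O3 rises to a triple bond, drawn with a formal negative charge on C8 and a formal positive charge on O3. The five atoms N6, C1, C4, C2 and O5 make up the open chain of the other product, the imidoylketene. N6-C1, a single bond in the ring, rises to a double bond, and N6 becomes an imine nitrogen. C4-C1, the double bond of the ring, drops to a single bond. C2-C4 rises to a double bond, and C2 becomes the central carbon of the ketene unit, with a double bond on each side. The product side has no bond between atoms that were unbonded in the ring. Throughout this class one molecule becomes two; both reaction energies are differences between the separate, relaxed molecules of the two sides, product side less reactant side; geometries, harmonic frequencies and energies are all computed at B3LYP-D3(BJ)/def2-SVP in the gas phase; free energies are for ideal gases at 298.15 K, each species at 1 atm. In electronic energy the reaction energy is 42.7 kcal/mol, in free energy 25.9 kcal/mol: this step's correction comes to -16.8 kcal/mol. -13.3 kcal/mol is the entropy term by itself: splitting one molecule into two trades vibration for translation and rotation; beside the entropy term stands -3.5 kcal/mol of zero-point energy and thermal enthalpy. Across all classes, over 8,144 computed steps in which one molecule becomes two (none larger than 24 non-hydrogen atoms), the median of the corrections is -15.1 kcal/mol and four in five fall between -17.1 kcal/mol and -13.3 kcal/mol; for a step whose class is not counted, that gives: electronic reaction energy less 15.1 kcal/mol, margin 2.0 kcal/mol. That margin comes from the steps counted, most of which lose a small molecule, and does not hold for every class: many steps that split a molecule take off about 18 kcal/mol. The 226 steps counted for this class have their median correction at -16.5 kcal/mol, and four in five of the corrections lie between -17.0 kcal/mol and -15.8 kcal/mol; the step told here stands inside that range. On a further step of the class the estimate of the reaction energy in free energy is its electronic reaction energy less 16.5 kcal/mol, give or take 0.7 kcal/mol, that range's farthest reach from its median; what the margin covers is the correction's spread, not the error of a reaction energy. For this step the coarser estimate is 27.6 kcal/mol, the computed value 25.9 kcal/mol: 1.7 kcal/mol away, inside the coarser rule's margin of 2.0 kcal/mol. With the class known, 42.7 kcal/mol less 16.5 kcal/mol comes to 26.2 kcal/mol, which leaves 0.3 kcal/mol to the computed 25.9 kcal/mol, inside the class's margin of 0.7 kcal/mol; here the class's rule comes nearer. For steps of this kind the more reliable ωB97M-V/def2-TZVP puts the electronic reaction energy about 11 kcal/mol lower than B3LYP-D3(BJ)/def2-SVP does, which would make it about +32 kcal/mol for this step.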